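In `CS[C:2](=[S:4])[O:5][c:9]1cccc(-c2ccccc2)c1>>CS[C:2]([S:4][c:9]1cccc(-c2ccccc2)c1)=[O:5]`, C2 on the left carries a methylsulfanyl group, a double bond to S4 and a single bond to O5, while O5 carries the aryl ring at C9. That ring has a phenyl group on a carbon meta to C9. On the right, C2 still carries the methylsulfanyl group, O5 is double-bonded to C2, and S4 links C2 to the ring at C9. In the drawing, C9-S4 forms and C9-O5 breaks in the same step, while O5-C2 rises to a double bond and C2-S4 drops to a single bond. As drawn, from left to right, this step is a 1,3 shift of an aryl group from oxygen to sulfur in O-aryl thiono compounds.

The saddle point and the minima on both sides were optimised at B3LYP-D3(BJ)/def2-SVP, and every other level discussed here is a single point on those structures. This discussion concerns this one saddle point alone, and it names no level as the right one. How high does the saddle point stand above the reactant at the level of its geometry? What does each other level give, and how far does each barrier lie from that reference? Here the level is B3LYP-D3(BJ)/def2-SVP in the gas phase, energies are told in electronic energy and a barrier is measured from the reactant at its lowest located minimum, save where something else is named. The geometry's own level gives a barrier of 40.3 kcal/mol at B3LYP-D3(BJ)/def2-SVP in the gas phase, in electronic energy, above the reactant at its lowest located minimum. For the overall step, it gives a -13.8 kcal/mol reaction energy at B3LYP-D3(BJ)/def2-SVP in the gas phase, in electronic energy, between the reactant and the product, each at its lowest located minimum.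

Take away the dispersion term, and the calculation gives a barrier of 40.6 kcal/mol at B3LYP/def2-SVP//B3LYP-D3(BJ)/def2-SVP in the gas phase, in electronic energy, above the reactant at its lowest located minimum. The same single point carries a -13.4 kcal/mol reaction energy at B3LYP/def2-SVP//B3LYP-D3(BJ)/def2-SVP in the gas phase, in electronic energy, between the reactant and the product, each at its lowest located minimum. At B3LYP-D3(BJ)/def2-SVP, in electronic energy, the D3(BJ) dispersion term moves the barrier, counted from the reactant at its lowest located minimum, by 0.3 kcal/mol: the two values count as about the same.

Two further basis sets come next. One of them yields a barrier of 39.5 kcal/mol at B3LYP-D3(BJ)/6-31G(d)//B3LYP-D3(BJ)/def2-SVP in the gas phase, in electronic energy, above the reactant at its lowest located minimum. Its single point also carries a -13.4 kcal/mol reaction energy at B3LYP-D3(BJ)/6-31G(d)//B3LYP-D3(BJ)/def2-SVP in the gas phase, in electronic energy, between the reactant and the product, each at its lowest located minimum. With B3LYP-D3(BJ)/def2-SVP as the reference, B3LYP-D3(BJ)/6-31G(d)//B3LYP-D3(BJ)/def2-SVP moves the barrier, counted from the reactant at its lowest located minimum, by no more than 0.8 kcal/mol, in electronic energy in the gas phase: the two values count as about the same. The other yields a barrier of 38.0 kcal/mol at B3LYP-D3(BJ)/def2-TZVP//B3LYP-D3(BJ)/def2-SVP in the gas phase, in electronic energy, above the reactant at its lowest located minimum. Its single point also carries a -16.0 kcal/mol reaction energy at B3LYP-D3(BJ)/def2-TZVP//B3LYP-D3(BJ)/def2-SVP in the gas phase, in electronic energy, between the reactant and the product, each at its lowest located minimum. With B3LYP-D3(BJ)/def2-SVP as the reference, B3LYP-D3(BJ)/def2-TZVP//B3LYP-D3(BJ)/def2-SVP gives a barrier, counted from the reactant at its lowest located minimum, that is 2.3 kcal/mol lower, in electronic energy in the gas phase.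

Two levels with other functionals remain, each with a basis set of its own. One of them gives a barrier of 45.5 kcal/mol at M06-2X/6-31G(d)//B3LYP-D3(BJ)/def2-SVP in the gas phase, in electronic energy, above the reactant at its lowest located minimum. For the overall step, this level gives a -11.9 kcal/mol reaction energy at M06-2X/6-31G(d)//B3LYP-D3(BJ)/def2-SVP in the gas phase, in electronic energy, between the reactant and the product, each at its lowest located minimum. With B3LYP-D3(BJ)/def2-SVP as the reference, M06-2X/6-31G(d)//B3LYP-D3(BJ)/def2-SVP gives a barrier, counted from the reactant at its lowest located minimum, that is 5.2 kcal/mol higher, in electronic energy in the gas phase. The last level gives a barrier of 42.1 kcal/mol at ωB97X-D/6-311+G(d,p)//B3LYP-D3(BJ)/def2-SVP in the gas phase, in electronic energy, above the reactant at its lowest located minimum. Its value for the overall step is a -15.1 kcal/mol reaction energy at ωB97X-D/6-311+G(d,p)//B3LYP-D3(BJ)/def2-SVP in the gas phase, in electronic energy, between the reactant and the product, each at its lowest located minimum. With B3LYP-D3(BJ)/def2-SVP as the reference, ωB97X-D/6-311+G(d,p)//B3LYP-D3(BJ)/def2-SVP gives a barrier, counted from the reactant at its lowest located minimum, that is 1.8 kcal/mol higher, in electronic energy in the gas phase.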